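Which end of the fluorinated alkene does the oxygen of the nitrile oxide take when the two close a ring? The starting structures are `C[C:5]#[N+:1][O-:9]` and `C[C:7](F)=[CH2:8]`. In the nitrile oxide, C5 bears a methyl group and is joined through N1 to O9, which carries the formal negative charge. In the alkene, C7 bears a methyl group and a fluorine atom, and C8 is an unsubstituted methylene end. The three atoms C5, N1 and O9 and the two alkene carbons can be joined in two ways, and each way gives a five-membered ring as drawn.

In the substituted carbon at carbon path, C5-C7 forms and O9-C8 forms, which gives `C[C:5]1=[N:1][O:9][CH2:8][C@@:7]1(C)F`. In the substituted carbon at oxygen path, C5-C8 forms and O9-C7 forms, which gives `C[C:5]1=[N:1][O:9][C@@:7](C)(F)[CH2:8]1`. In both, the triple bond between C5 and N1 is drawn as a double bond in the product, and the alkene double bond is drawn as a single bond. In each path the reacting atoms form a ring of five atoms at the transition state. Three questions are open. How far have the new bonds come at each saddle point? How high is each barrier? What separates the two saddle points in their charges?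

For the first question a convention is needed: the charges are IAO charges and the bond orders are of Wiberg's kind, in the IAO basis, at B3LYP-D3(BJ)/def2-SVP. In the one path, C5-C7 has made 33% of its change in bond order at the transition state of the substituted carbon at carbon path, and O9-C8 has made 28% of its change in bond order. In the other path, C5-C8 has made 29% of its change in bond order at the transition state of the substituted carbon at oxygen path, and O9-C7 has made 19% of its change in bond order. As for the place of the saddle points along the way, the transition state is early in both paths.

The energies come next, and what follows is electronic energy at ωB97M-V/def2-TZVP on geometries from B3LYP-D3(BJ)/def2-SVP in the gas phase wherever nothing else is named, with each barrier counted from the separated molecules. The calculation finds that from the substituted carbon at carbon path to the substituted carbon at oxygen path the barrier in electronic energy above the separated molecules at ωB97M-V/def2-TZVP//B3LYP-D3(BJ)/def2-SVP in the gas phase goes down by 4.6 kcal/mol, from 19.7 kcal/mol to 15.1 kcal/mol. On these numbers, the substituted carbon at oxygen path is favoured over the substituted carbon at carbon path, of the paths computed. At the level of the geometries themselves, the barrier in electronic energy above the separated molecules at B3LYP-D3(BJ)/def2-SVP in the gas phase on the substituted carbon at oxygen path, 10.8 kcal/mol, is lower than that on the substituted carbon at carbon path, 15.2 kcal/mol. For the two ring products, the reaction energy in electronic energy between the separate, relaxed molecules of the two sides at ωB97M-V/def2-TZVP//B3LYP-D3(BJ)/def2-SVP in the gas phase on the substituted carbon at oxygen path, -57.0 kcal/mol, is lower than that on the substituted carbon at carbon path, -46.0 kcal/mol.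

There remains the distribution of charge over the reacting atoms. The carbon end of the nitrile oxide is taken up at the start: the charge on C5 at the transition state of the substituted carbon at carbon path, 0.03 e, and that at the transition state of the substituted carbon at oxygen path, 0.04 e, are about the same. The alkene carbons carry different groups, and each is looked at in turn. The saddle point of the one path shows a charge of 0.26 e on C7 at the transition state of the substituted carbon at carbon path and a charge of -0.29 e on C8. The saddle point of the other path shows a charge of 0.34 e on C7 at the transition state of the substituted carbon at oxygen path and a charge of -0.37 e on C8. The oxygen end is the atom that changes its partner between the two paths, from the methylene carbon to the carbon with the fluorine atom and the methyl group. For this atom, the charge on O9 at the transition state of the substituted carbon at oxygen path, -0.36 e, is more negative than that at the transition state of the substituted carbon at carbon path, -0.31 e. Does the charge on O9 go along with the barrier here? In this pair the lower barrier in electronic energy above the separated molecules at ωB97M-V/def2-TZVP//B3LYP-D3(BJ)/def2-SVP in the gas phase goes with the more negative charge on O9 at the transition state.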